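I start with the drawing: `CO[C:3]([O:6][CH2:4][C:8](c1ccc(Br)cc1)=[CH2:7])=[S:5]>>CO[C:3](=[O:6])[S:5][CH2:7][C:8](c1ccc(Br)cc1)=[CH2:4]`. C3 carries a methoxy group, S5 by a double bond and O6 by a single bond. O6 links C3 to the methylene carbon C4. C4 sits on C8. C8 carries the terminal methylene C7 by a double bond, and it also carries a benzene ring with a bromine opposite the point of attachment.

Now I commit to the bond changes. S5-C7 forms. O6-C4 breaks. S5-C3 drops to a single bond, and C3-O6 rises to a double bond. C8-C7 drops to a single bond, and C4-C8 rises to a double bond. S5, C3, O6, C4, C8 and C7 make a ring of six atoms. The step drawn here, read from left to right, is a concerted [3,3] rearrangement of an O-allylic thiono compound to the S-allylic thiolo compound.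

What height comes from the structures alone? The forecaster reasoned that no charged intermediate should form. It expected the cost of reorganising the ring to govern the barrier, ahead of strong polar effects. The forecaster reasoned that the methoxy group on C3 and the aryl group on C8 should help. The bromine was thought to be too remote to matter. The forecaster argued that sulfur should form a long, weak bond to carbon early along the path. It expected a barrier below that of an all-carbon or all-oxygen analogue.

What about the energy of the whole step? The forecaster reasoned that trading a carbon-sulfur double bond for a carbon-oxygen double bond should pay strongly. It expected the swap of a carbon-oxygen single bond for a carbon-sulfur single bond to take back only part of that gain. The product should lie well below the reactant.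

Now I need numbers. What follows is electronic energy at ωB97M-V/def2-TZVP on geometries from B3LYP-D3(BJ)/def2-SVP in the gas phase wherever nothing else is named, with each barrier counted from the reactant at its lowest located minimum. This step's numbers are for its chair transition state. For this step the calculation gives a barrier of 31.3 kcal/mol in electronic energy above the reactant at its lowest located minimum at ωB97M-V/def2-TZVP//B3LYP-D3(BJ)/def2-SVP in the gas phase. On the height, the blind forecast of 27.0 kcal/mol for the barrier in electronic energy above the reactant at its lowest located minimum at ωB97M-V/def2-TZVP//B3LYP-D3(BJ)/def2-SVP in the gas phase came out 4.3 kcal/mol too low.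

Next I keep the geometries and change the method. The barrier in electronic energy above the reactant at its lowest located minimum in the gas phase, always with the saddle point and the minima on both sides as optimised at B3LYP-D3(BJ)/def2-SVP, comes to 26.6 kcal/mol at B3LYP-D3(BJ)/def2-SVP, 27.3 kcal/mol at B3LYP/6-31G(d), 28.7 kcal/mol at PBE0-D3(BJ)/def2-TZVP and 31.3 kcal/mol at ωB97M-V/def2-TZVP. I take the shifts one at a time. Set against B3LYP-D3(BJ)/def2-SVP, B3LYP/6-31G(d)//B3LYP-D3(BJ)/def2-SVP moves the barrier, counted from the reactant at its lowest located minimum, by 0.7 kcal/mol, which counts as about the same, both in electronic energy in the gas phase. I note that and go to the next one. Set against B3LYP-D3(BJ)/def2-SVP, PBE0-D3(BJ)/def2-TZVP//B3LYP-D3(BJ)/def2-SVP raises the barrier, counted from the reactant at its lowest located minimum, by 2.1 kcal/mol, both in electronic energy in the gas phase.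

Where does the step lead? I note a reaction energy in electronic energy between the minima at the two ends of the path at B3LYP-D3(BJ)/def2-SVP in the gas phase that comes to -12.8 kcal/mol. I also write down a reaction energy in electronic energy between the minima at the two ends of the path at ωB97M-V/def2-TZVP//B3LYP-D3(BJ)/def2-SVP in the gas phase that comes to -14.8 kcal/mol. The calculation adds a reaction energy in electronic energy between the separate, relaxed molecules of the two sides at ωB97M-V/def2-TZVP//B3LYP-D3(BJ)/def2-SVP in the gas phase that comes to -16.3 kcal/mol. The blind forecast of -14.0 kcal/mol for the reaction energy in electronic energy between the separate, relaxed molecules of the two sides at ωB97M-V/def2-TZVP//B3LYP-D3(BJ)/def2-SVP in the gas phase came out 2.3 kcal/mol too high.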